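Let us begin with what the drawing gives us. The reactant `C1O[CH2:6][CH:8]1[OH:2]` is a four-membered cyclic ether with a hydroxyl group on the ring carbon opposite the ring oxygen. That carbon is C8; it bears O2, and O2 bears H2. Next to C8 in the ring sits the methylene carbon C6, which is bonded to the ring oxygen on its other side.

Here is the fork. In channel 1, written `C1O[CH2:6][CH:8]1[OH:2]>>C(O[CH3:6])[CH:8]=[O:2]`, C8-C6 breaks, O2-H2 breaks and C6-H2 forms. O2-C8 rises to a double bond, and the product `COCC=O` is an open chain with a methoxy group and an aldehyde group. The reacting atoms form a ring of four atoms at the saddle point.

Channel 2 uses another corner of the same molecule, relabelled as `OC1C[O:10][CH2:4]1`. C4 is a ring methylene carbon next to the ring oxygen O10, and it bears H4a and H4b. C4-H4a breaks, C4-H4b breaks and H4a-H4b forms. The four-membered ring is kept in `O[C@@H]1[C-:4]=[O+:10]C1`, where C4 is drawn with a negative and O10 with a positive formal charge.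

What would one expect from the structures alone? The forecaster reasoned that opening the small ring and building a carbonyl group would both help the saddle point of channel 1. It thought that moving a hydrogen from oxygen to a neighbouring carbon in a small cyclic arrangement would be awkward all the same. For channel 2 the forecaster argued that the ring would stay closed and give no such help, and that a carbene would be a costly product. The forecaster expected that channel 1 would have the lower barrier by a clear margin.

Now we need energies, and our convention is this: the level is ωB97X-D3/def2-TZVP in the gas phase and the energies are given in electronic energy, unless something else is named; a barrier is counted from the reactant as the data set optimised it. The energies at ωB97X-D3/def2-TZVP are those of the data set of Grambow, Pattanaik and Green; the set checked for each saddle point that the motion of the imaginary mode fits the bonds that change and reports no path followed down from any of them; bond orders, charges and any energy named at B3LYP-D3(BJ)/def2-SVP are ours, on the data set's geometries. On which barrier is which, the blind forecast that channel 1 would have the lower barrier holds: the barrier in electronic energy at ωB97X-D3/def2-TZVP in the gas phase (above the reactant as the data set optimised it) on channel 2, 92.0 kcal/mol, is higher than that on channel 1, 82.1 kcal/mol. For the size of the difference, the blind forecast of 15.0 kcal/mol for the gap by which channel 1 would lie below the other, both barriers taken in electronic energy at ωB97X-D3/def2-TZVP in the gas phase (above the reactant as the data set optimised it), came out 5.1 kcal/mol too large.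

We write the difference on the board once: the barrier in electronic energy at ωB97X-D3/def2-TZVP in the gas phase (above the reactant as the data set optimised it) of channel 2 lies 9.9 kcal/mol above that of channel 1. No winner is named among these channels: the data set holds further channels from this reactant that are not told here.

Next we look at the two product sides, where the reaction energy in electronic energy at ωB97X-D3/def2-TZVP in the gas phase (between the two sides as the data set optimised them) on channel 1, -8.8 kcal/mol, is lower than that on channel 2, 77.4 kcal/mol.

What sets the two saddle points apart? A word on the bookkeeping: charges are IAO charges and bond orders are Wiberg bond orders in the IAO basis, at B3LYP-D3(BJ)/def2-SVP on the data set's geometries. As to position, the transition state is central in both channels. On the average progress of the bonds, the mean share of their change in bond order that the three forming and breaking bonds have made at the transition state of channel 1, 49%, and that at the transition state of channel 2, 45%, are about the same. Then we ask how evenly the bonds share that progress, and here the synchronicity at the transition state of channel 1, 0.74, is smaller than that at the transition state of channel 2, 0.93.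

Inside the four-atom ring, O2-H2 is further along than C6-H2 at the transition state of channel 1, and at the transition state of channel 1, C8-C6 is further along than C6-H2. The atoms there show H2 with a charge of 0.39 e at the transition state of channel 1, O2 with a charge of -0.62 e and C6 with a charge of -0.19 e.

Turning to the three-atom ring of the other saddle point, C4-H4a and H4a-H4b are about equally far along at the transition state of channel 2. Its atoms show C4 with a charge of -0.04 e at the transition state of channel 2, H4a with a charge of 0.16 e and H4b with a charge of -0.09 e.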